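`C[C:7](=[O:8])[O:3][CH2:1][CH2:5]c1ncco1>>C[C:7]([OH:8])=[O:3].c1coc([CH:5]=[CH2:1])n1`

`CCC[CH2:5][CH2:1][O:3][C:7](C)=[O:8]>>CCC[CH:5]=[CH2:1].C[C:7](=[O:3])[OH:8]`

The two reactions drawn here belong to one class: read from left to right, each is an ester pyrolysis (syn elimination of an acid from a carboxylic or carbonic ester).

Both molecules are acetate esters, and the working part is the same in each: the acetyl carbon C7 with its carbonyl oxygen O8, the ester oxygen O3, the methylene carbon C1 on O3, and next along the chain C5, which carries the hydrogen H5. The oxazol-2-yl member is the acetate of a two-carbon alcohol whose chain ends in an oxazole, a five-membered ring with one oxygen and one nitrogen, joined through the ring carbon between those two atoms. The propyl member is plain pentyl acetate, with a straight chain of five carbons. The same bonds change in both: H5-O8 forms, H5-C5 breaks and C1-O3 breaks. C5-C1 rises to a double bond, O3-C7 rises to a double bond, and C7-O8 drops to a single bond. The reacting atoms form a ring of six atoms at the transition state. The one group that differs, oxazol-2-yl or propyl, sits directly on C5, a reacting atom. Each member gives acetic acid and an alkene: the oxazol-2-yl member a vinyl oxazole, the propyl member a pentene with its double bond at the chain end.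

Each structure is the one optimised in the gas phase, and the solvent model is laid on it by a single point; two barriers that lie 1.0 kcal/mol or less apart count as too close to call; a barrier means, for both members, the height above the reactant at its lowest located minimum; the kind of energy and the level stay the same throughout: electronic energy, at B3LYP-D3(BJ)/def2-SVP.

In the gas phase one finds a barrier of 42.9 kcal/mol for the oxazol-2-yl member and of 48.7 kcal/mol for the propyl member; between the two lies a gap of 5.8 kcal/mol, the oxazol-2-yl member being the lower.

The oxazol-2-yl member comes to a barrier of 43.5 kcal/mol in a conductor-like polarizable continuum model of acetonitrile, the propyl member to one of 48.3 kcal/mol: the oxazol-2-yl member has the lower one, by 4.8 kcal/mol.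

From the gas phase to the conductor-like model of acetonitrile the oxazol-2-yl member's barrier moves by +0.6 kcal/mol and the propyl member's by -0.4 kcal/mol: the gap (the propyl member's barrier less the oxazol-2-yl member's) goes from +5.8 kcal/mol to +4.8 kcal/mol and so moves by 1.0 kcal/mol.

For the 157 pairs counted in this class, which 169 reactions make up, 0.6 kcal/mol is the median size of a barrier's move and 0.6 kcal/mol that of a gap's; eight of ten gaps move by 1.4 kcal/mol or less; of the 105 pairs whose gap is called in the gas phase, the order is kept in the conductor-like model of acetonitrile by 99, turned round by none and too close to call for 6; the count holds this pair too.

If a further pair of this class is in question, the gap in the conductor-like model of acetonitrile is usually found within 1.4 kcal/mol of the gap in the gas phase; a single barrier moves no further here than a gap: 0.6 kcal/mol in the median against 0.6 kcal/mol; what is counted is how the change of medium carries through a pair, not the error of the continuum model.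

With 1.0 kcal/mol, the move of this pair's gap lies within the 1.4 kcal/mol that eight of ten keep; and the order stands: the lower barrier is the oxazol-2-yl member's in the gas phase and in the conductor-like model of acetonitrile.

How often such an estimate holds was counted on some computed cases of the class; for further cases it may hold less often.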